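`[CH2:8]=[N+:1]=[N-:7].FC(F)[C:3]#[CH:6]>>FC(F)[C:3]1=[CH:6][N:7]=[N:1][CH2:8]1`

`CC(=O)[CH:8]=[N+:1]=[N-:7].FC(F)[C:3]#[CH:6]>>CC(=O)[C@@H:8]1[N:1]=[N:7][CH:6]=[C:3]1C(F)F`

As drawn, from left to right, either reaction is a 1,3-dipolar cycloaddition of a diazo compound to an alkyne.

Both the hydrogen member and the acetyl member use the same terminal alkyne, in which C3 and C6 share the triple bond, with a difluoromethyl group on C3 and a hydrogen on C6. Both also use a diazo unit, the chain C8, N1, N7, drawn with two double bonds, a formal positive charge on N1 and a formal negative charge on N7. Two bonds form in the same step: C8-C3 joins the diazo carbon to the substituted alkyne carbon, and N7-C6 joins the terminal nitrogen to the alkyne carbon that bears hydrogen. No bond is drawn as breaking; C8-N1 drops to a single bond and C3-C6 drops to a double bond. The diazo partner of the hydrogen member is diazomethane, with two hydrogens on C8. In the acetyl member, an acetyl group replaces one of those hydrogens. This is the one change, and it sits directly on C8, an atom that gains a bond. Each product is a neutral ring of five atoms, C8, N1, N7, C6 and C3, with a nitrogen-nitrogen double bond and the difluoromethyl group on C3. C8 is a ring methylene in the hydrogen member; in the acetyl member it carries one hydrogen and the acetyl group outside the ring, and it is a stereocentre.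

Electronic energy and the level B3LYP-D3(BJ)/def2-SVP hold for every barrier here; no structure is optimised anew in the solvent model: the geometries are the gas-phase ones; the zero of both barriers is the separated molecules; at 1.0 kcal/mol or less a gap counts as too close to call. The barriers in the gas phase are 7.1 kcal/mol for the hydrogen member and 11.3 kcal/mol for the acetyl member; the hydrogen member's is the lower by 4.2 kcal/mol. In a conductor-like polarizable continuum model of toluene the calculation gives 8.1 kcal/mol for the hydrogen member and 12.8 kcal/mol for the acetyl member, a gap of 4.7 kcal/mol with the hydrogen member as the lower. The change from the gas phase to the conductor-like model of toluene moves the hydrogen member's barrier by +1.0 kcal/mol and the acetyl member's by +1.5 kcal/mol; with its sign, as the acetyl member's barrier less the hydrogen member's, the gap reads +4.2 kcal/mol and then +4.7 kcal/mol: a move of 0.5 kcal/mol. For the 326 pairs counted in this class, which 312 reactions make up, the median size of a barrier's move is 0.9 kcal/mol, that of a gap's move 0.3 kcal/mol; 0.7 kcal/mol or less holds for eight of ten gaps; where the gap is called in the gas phase, in 225 pairs, the order holds in the conductor-like model of toluene in 211, turns in none and is too close to call in 14; this pair is among those counted. For a further pair of this class, the gap in the conductor-like model of toluene is usually found within 0.7 kcal/mol of the gap in the gas phase; against a gap's 0.3 kcal/mol, a barrier's own median move is 0.9 kcal/mol: twice as much or more; none of these numbers says how accurate the continuum model is. This pair's gap moves by 0.5 kcal/mol, within the 0.7 kcal/mol that eight of ten keep; the pair's order holds: the hydrogen member has the lower barrier in the gas phase and in the conductor-like model of toluene.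

How often such an estimate holds was counted on some computed cases of the class; for further cases it may hold less often.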